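For the reaction `N#C[C:1]#[N+:6][O-:3].COC(=O)[CH:8]=[C:4](C)C>>COC(=O)[C@@H:8]1[C:1](C#N)=[N:6][O:3][C:4]1(C)C`, which bonds change, and how high is the barrier?

C1 carries a cyano group and is triply bonded to N6, which bears a formal positive charge and is singly bonded to O3, which bears a formal negative charge. These three atoms make a chain with C1 and O3 at its ends. In the other partner, C8 and C4 are joined by a double bond. C8 carries one hydrogen and the methyl ester group, attached through the carbonyl carbon, and C4 carries two methyl groups and no hydrogen. Each end of the chain has to meet one end of the double bond, and the product as drawn says which end meets which. C1 is bonded to C8 there, so the carbon with the cyano group stands next to the carbon with the ester group, and O3 is bonded to C4, the carbon with the two methyl groups. C1-C8 is a new bond, and O3-C4 is a new bond. C1-N6 drops to a double bond, and C8-C4 drops to a single bond. N6-O3 is drawn single on both sides. Nothing leaves: the cyano group stays on C1, the ester group on C8 and both methyl groups on C4. The product is drawn with no formal charge on N6 or O3. Its ring has five members, which run C8, C1, N6, O3, C4 and back to C8. C8 is a stereocentre as drawn. At the saddle point, C1, N6, O3, C4 and C8 are the reacting atoms, and they form a ring of five atoms.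

Energies are electronic, at B3LYP-D3(BJ)/def2-SVP; the barrier is counted from the complex of the two partners; each number in a solvent rests on single points at the gas-phase geometries and is set against the gas phase; 0.5 kcal/mol or less counts as about the same. The calculation gives a barrier of 16.0 kcal/mol in the gas phase. For acetonitrile, the conductor-like model lowers the barrier by 0.7 kcal/mol; SMD lowers it by 0.6 kcal/mol. For toluene, the conductor-like model lowers the barrier by 0.4 kcal/mol; SMD leaves it unchanged to the tenth of a kcal/mol: both count as about the same as in the gas phase. Acetonitrile and toluene leave the barrier about where the other does, 0.3 kcal/mol apart, both in the conductor-like model. The charges are IAO charges. The labelled atoms are C1, N6 and O3 of the partner with the cyano group and C8 and C4 of the partner with the ester group, where C1-C8 and O3-C4 are new bonds, C1-N6 drops to a double bond and C8-C4 drops to a single bond. The labelled atoms bear 0.14 e less charge, whatever its sign, at the transition state than at the reactant end of the path. Of every 100 steps computed alike whose labelled atoms bear over 0.10 e less charge, signs aside, at the transition state, acetonitrile in the conductor-like model lowers the barrier in 31, leaves it about the same in 35 and raises it in 34: this step is one of the 31 with the lower barrier; in SMD acetonitrile lowers this step's barrier.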